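The forecaster saw the structures, the bonds that change, the level, the medium and what was asked; it saw no number of the calculation. The step stands as follows, with labels on the reacting atoms: `[c:11]1([cH:12][c:4]([cH:7][cH:1][c:9]1C1C[C@@H]2[C@](C)(CC=1)[C@H](CC2)O)[O:10][CH2:3][CH:13]=[CH2:8])F>>C1C[C@@H]([C@@]2(C)CC=C(C[C@H]21)[C:9]1=[C:11](F)[C@@H:12]([C:4]([CH:7]=[CH:1]1)=[O:10])[CH2:8][CH:13]=[CH2:3])O`. The drawing shows the Claisen rearrangement of an allyl aryl ether.

In the reactant, O10 links the allyl carbon C3 to the ring carbon C4. C12 is a ring carbon bonded to C4 and bears a hydrogen. C11, on the other side of C12, carries fluorine, and C9 carries the fused ring system. The allyl chain runs from C3 through C13 to the terminal carbon C8, with its double bond between C13 and C8. In the product, C8-C12 is the new bond and C3-O10 is lost. O10-C4 rises to a double bond, C13-C3 becomes double and C8-C13 becomes single. C4-C12 and C11-C12 drop to single bonds, while C7-C1 and C9-C11 rise to double bonds, so the six-membered ring of the product is no longer a benzene ring.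

The forecaster reasoned that much of the cost would come from the ring ceasing to be aromatic. The forecaster thought that fluorine on C11 would favour attack at the neighbouring C12 and would trim the barrier slightly. It expected the alkenyl group on C9 to add a small further stabilisation through conjugation with the developing dienone. The remote rings and the hydroxyl group should have no real influence. For the transition state, the forecaster pictured a somewhat dissociative structure with both partial bonds long. The forecaster assumed that carbon-carbon partial bonds would be longer at a given bond order. It expected the ring to resist engagement. C8-C12 should therefore be the longer of the two partial bonds, with C3-O10 stretched but shorter.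

Now to the energies. OrbMol v2 (a neural network potential) yielded both energies and geometries. Energies are gas-phase electronic energy, counted from the minimum on the reactant side, unless said otherwise. For this rearrangement the computation finds a 38.2 kcal/mol barrier. The blind guess of 36.5 kcal/mol for the barrier lies 1.7 kcal/mol under the calculated value. For the overall step it reports a reaction energy that comes to 9.0 kcal/mol between the minima at either end. The path started from one initial conformer.

The saddle point comes next, bond by bond. Here the Wiberg bond orders were computed with GFN2-xTB. The ring bonds at C12 show a C4-C12 bond order of 1.20 in the transition structure and a C11-C12 bond order of 1.24. Beside them stands an O10-C4 bond order of 1.42. The allyl unit has a C13-C3 bond order of 1.47 and a C8-C13 bond order of 1.46. Two further ring bonds show a C7-C1 bond order of 1.62 and a C9-C11 bond order of 1.48.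

The forming carbon-carbon bond comes with a C8-C12 bond order of 0.35. The optimised geometries show a C8-C12 length of 1.56 Å in the path's last minimum, against C8-C12 measuring 2.15 Å at the transition state. The guess of 2.32 Å for C8-C12 is 0.17 Å longer than the calculated value.

The breaking carbon-oxygen bond comes with a C3-O10 bond order of 0.34. Its geometries show C3-O10 of length 1.42 Å at the path's reactant end, against C3-O10 measuring 2.04 Å at the saddle point. The guess of 2.15 Å for C3-O10 is 0.11 Å longer than the calculated value. The potential mimics ωB97M-V with def2-TZVPD. A fit to DFT on related steps lowered the energy of the saddle point by three tenths of a kcal/mol.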